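Student: This diazo compound can add to this alkyne in two ways round, so which way does the ring close?

Tutor: Let us begin with what the two routes share, since both start from the same pair of molecules. One partner is `C[C:1](C)=[N+:7]=[N-:3]`: C1 carries two methyl groups and is joined to N7, and N7 is joined to the terminal nitrogen, N3. The other is `CC[C:8]#[C:2]C`: a triple bond links C8, which carries an ethyl group, to C2, which carries a methyl group. Both routes also have the same outline. C1 and N3 each take a new bond to one alkyne carbon, and a five-membered ring closes. C1-N7 drops to a single bond in either product, and the triple bond between C2 and C8 is drawn as a ring double bond. At the transition state of each route, the reacting atoms form a ring of five atoms.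

The fork lies in which alkyne carbon goes to which end of the diazo unit. Path 2 is drawn as `C[C:1](C)=[N+:7]=[N-:3].CC[C:8]#[C:2]C>>CC[C:8]1=[C:2](C)[N:3]=[N:7][C:1]1(C)C`. Here C1-C8 forms and N3-C2 forms, and the product is `CC[C:8]1=[C:2](C)[N:3]=[N:7][C:1]1(C)C`, with the ethyl-bearing carbon joined to C1 and the methyl-bearing carbon joined to N3. Path 1 is drawn as `C[C:1](C)=[N+:7]=[N-:3].CC[C:8]#[C:2]C>>CC[C:8]1=[C:2](C)[C:1](C)(C)[N:7]=[N:3]1`. Here C1-C2 forms and N3-C8 forms, and the product is `CCC1=C(C)C(C)(C)N=N1`, with the two alkyne carbons in swapped positions. That leaves three things to ask. How far have the new bonds come at each transition state? How high is each barrier? What differs between the two transition states?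

Take the new bonds, and fix one definition before we use it: by bond order is meant the Wiberg bond order in the IAO basis, by charge the IAO charge, at B3LYP-D3(BJ)/def2-SVP. On path 2, C1-C8 has made 27% of its change in bond order at the transition state of path 2, and N3-C2 has made 23% of its change in bond order. Now do the same for the other route. On path 1, C1-C2 has made 27% of its change in bond order at the transition state of path 1, and N3-C8 has made 23% of its change in bond order.

Next come the heights, and here is how to read every energy that follows: unless the sentence names something else, read every energy as electronic energy at ωB97M-V/def2-TZVP on geometries from B3LYP-D3(BJ)/def2-SVP in the gas phase and every barrier as measured from the separated molecules. With that settled, put the two routes side by side. In the calculation, the barrier in electronic energy above the separated molecules at ωB97M-V/def2-TZVP//B3LYP-D3(BJ)/def2-SVP in the gas phase on path 2, 15.4 kcal/mol, and that on path 1, 15.6 kcal/mol, are about the same. Written as a single gap, the barrier in electronic energy above the separated molecules at ωB97M-V/def2-TZVP//B3LYP-D3(BJ)/def2-SVP in the gas phase of path 1 and that of path 2 lie 0.2 kcal/mol apart, which counts as about the same. That brings us to your question, and the verdict is this: path 2 and path 1 lie too close to name a winner.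

Now look at the transition states themselves. As for their place along the path, the transition state is early in both paths. At the two ends of the diazo unit, the two paths are about the same in the charge on C1 and the charge on N3, all at the transition state. The alkyne carbons need separate attention, as each route gives them different partners. On path 2, C8 is the carbon taking the bond to C1, and C2 is the carbon taking the bond to N3. That transition state has C8 with a charge of -0.11 e at the transition state of path 2 and C2 with a charge of -0.07 e. On path 1 the partners are swapped: C2 takes the bond to C1, and C8 takes the bond to N3. That transition state has C2 with a charge of -0.10 e at the transition state of path 1 and C8 with a charge of -0.08 e.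

What about the two finished rings, set against the starting molecules? For these products, the reaction energy in electronic energy between the separate, relaxed molecules of the two sides at ωB97M-V/def2-TZVP//B3LYP-D3(BJ)/def2-SVP in the gas phase on path 2, -59.0 kcal/mol, and that on path 1, -60.0 kcal/mol, are about the same. One last look at the barriers, now with the energies from the geometry optimisations themselves: the barrier in electronic energy above the separated molecules at B3LYP-D3(BJ)/def2-SVP in the gas phase on path 2, 12.6 kcal/mol, and that on path 1, 12.8 kcal/mol, are about the same.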